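Draw the two starting materials, `C=C[C@@H](C(C)C)[N+](C)(C)[O-]` for the isopropyl member and `C=C[C@@H](COC(C)=O)[N+](C)(C)[O-]` for the acetoxymethyl member, and the same core appears in both. A nitrogen with two methyl groups carries a formal plus and is bonded to an oxygen with a formal minus, and that nitrogen sits on a carbon that also bears a vinyl group. With the atoms numbered, the isopropyl case runs `CC(C)[C@H:4]([CH:3]=[CH2:7])[N+:1](C)(C)[O-:9]>>CC(C)/[CH:4]=[CH:3]/[CH2:7][O:9][N:1](C)C`. The acetoxymethyl case carries the same labels. C7-O9 forms and C4-N1 breaks, while C3-C4 rises to a double bond and C7-C3 drops to a single bond. O9 ends up on the terminal carbon C7 and stays attached to N1.

The one thing that differs is the group on C4. That carbon is a reacting atom: it loses its bond to N1 and keeps the varied group. In the isopropyl member C4 carries a plain branched alkyl group. In the acetoxymethyl member C4 carries a methylene group whose oxygen is the ester oxygen.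

From the structures the forecaster reasoned that C4 would turn electron-poor and allyl-cation-like as its bond to nitrogen stretched. It argued that the isopropyl group should support that deficiency. The forecaster judged the acetoxymethyl group inductively withdrawing, and it expected a raised barrier for that member. A second effect was expected to point the same way: the ester carbonyl might turn toward the positive nitrogen and stabilize the reactant of the acetoxymethyl member. The forecaster concluded that the isopropyl member would have the lower barrier, and it put a figure on the gap.

The level is ωB97M-V/def2-TZVP//B3LYP-D3(BJ)/def2-SVP in the gas phase, the energies are given in electronic energy and a barrier is counted from the reactant at its lowest located minimum, unless something else is named. For the order of the pair, the blind forecast that the isopropyl member would have the lower barrier holds: the barrier in electronic energy above the reactant at its lowest located minimum at ωB97M-V/def2-TZVP//B3LYP-D3(BJ)/def2-SVP in the gas phase for the isopropyl member, 20.1 kcal/mol, is lower than that for the acetoxymethyl member, 22.9 kcal/mol. The blind forecast of 2.0 kcal/mol for the gap by which the isopropyl member would lie below the other, both barriers taken in electronic energy above the reactant at its lowest located minimum at ωB97M-V/def2-TZVP//B3LYP-D3(BJ)/def2-SVP in the gas phase, came out 0.8 kcal/mol too small, which counts as a hit.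

Side by side, with the group on C4 as the one difference, the barrier in electronic energy above the reactant at its lowest located minimum at ωB97M-V/def2-TZVP//B3LYP-D3(BJ)/def2-SVP in the gas phase of the acetoxymethyl member lies 2.8 kcal/mol above that of the isopropyl member.

Now to the saddle points of the two members. Charges are IAO charges and bond orders are Wiberg bond orders in the IAO basis, at B3LYP-D3(BJ)/def2-SVP. Start at C4, the carbon that carries the change. Its bond to N1 shows C4-N1 measuring 2.09 Å at the transition state of the isopropyl member and C4-N1 measuring 2.12 Å at the transition state of the acetoxymethyl member. Then comes the new bond at the terminal carbon: C7-O9 at the transition state of the acetoxymethyl member, 2.31 Å, is shorter than that bond at the transition state of the isopropyl member, 2.37 Å. Bond by bond, C4-N1 is further along than C7-O9 at the transition state of the isopropyl member, and C4-N1 is further along than C7-O9 at the transition state of the acetoxymethyl member. The transition state is early in both members.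

On the carbon that carries the change, the charge on C4 at the transition state of the acetoxymethyl member, -0.12 e, is more negative than that at the transition state of the isopropyl member, -0.09 e. Elsewhere among the reacting atoms, the two members are about the same in the charge on C7, the charge on N1 and the charge on O9, all at the transition state.

At the end of the step, the reaction energy in electronic energy between the reactant and the product, each at its lowest located minimum at ωB97M-V/def2-TZVP//B3LYP-D3(BJ)/def2-SVP in the gas phase for the acetoxymethyl member, -12.5 kcal/mol, is higher than that for the isopropyl member, -14.5 kcal/mol. For the level that supplied the geometries, the barrier in electronic energy above the reactant at its lowest located minimum at B3LYP-D3(BJ)/def2-SVP in the gas phase for the isopropyl member, 10.8 kcal/mol, and that for the acetoxymethyl member, 11.6 kcal/mol, are about the same.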